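Two starting structures, the dipole `FC(F)[C:8]#[N+:5][S-:3]` and the imine `C/[N:7]=[CH:9]/CC(F)(F)F`, can join along two paths, and what differs between the paths is which end of the dipole meets which end of the imine. In the dipole, N5 stands between the two terminal atoms C8 and S3, and the difluoromethyl group stands on C8. In the imine, N7 carries a methyl group, C9 carries a hydrogen and a trifluoroethyl group, and C9-N7 is drawn double. One pairing, the carbon to dipole carbon path, is drawn as `FC(F)[C:8]#[N+:5][S-:3].C/[N:7]=[CH:9]/CC(F)(F)F>>C[N:7]1[S:3][N:5]=[C:8](C(F)F)[C@H:9]1CC(F)(F)F`. The carbon to dipole carbon path: this way round is one of two ways in which these two partners could add; calculation alone does not settle which way such partners take in an experiment. On this path C8-C9 and S3-N7 form, and C9-N7 drops to a single bond. The ring of its product runs N7, S3, N5, C8, C9. The other pairing, the carbon to dipole sulfur path, is drawn as `FC(F)[C:8]#[N+:5][S-:3].C/[N:7]=[CH:9]/CC(F)(F)F>>C[N:7]1[C:8](C(F)F)=[N:5][S:3][C@@H:9]1CC(F)(F)F`. On this path C8-N7 and S3-C9 form, and N7-C9 drops to a single bond. The ring of its product runs N7, C8, N5, S3, C9. Each drawn product holds a five-membered ring with one sulfur, two nitrogen and two carbon atoms in it. Sulfur is bonded to two nitrogen atoms in one product and to a nitrogen and a carbon in the other. C8-N5, drawn triple in the dipole, is drawn double in both products.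

Three questions are open. How far have the new bonds come at each transition state? How high is each barrier? What sets the two transition states apart?

Bond formation can be followed along each path. By bond order is meant the Wiberg bond order in the IAO basis, at B3LYP-D3(BJ)/def2-SVP. Take the carbon to dipole carbon path to its saddle point. There, C8-C9 has made 35% of its change in bond order at the transition state of the carbon to dipole carbon path, and S3-N7 has made 28% of its change in bond order. The carbon to dipole sulfur path, followed to its saddle point in the same way, brings the other two bonds into play: C8-N7 has made 28% of its change in bond order at the transition state of the carbon to dipole sulfur path, and S3-C9 has made 16% of its change in bond order.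

Now the energies. Barriers are counted from the separated molecules; unless something else is named they are given in electronic energy, in the gas phase, at ωB97M-V/def2-TZVP//B3LYP-D3(BJ)/def2-SVP. Both paths start from the same pair of molecules, and that common start lets their barriers stand side by side. Set side by side, going from the carbon to dipole carbon path to the carbon to dipole sulfur path lowers the barrier in electronic energy above the separated molecules at ωB97M-V/def2-TZVP//B3LYP-D3(BJ)/def2-SVP in the gas phase by 12.0 kcal/mol, from 12.2 kcal/mol to 0.2 kcal/mol. The carbon to dipole sulfur path is favoured over the carbon to dipole carbon path, of the paths computed.

What sets the two transition states apart? How far along its path does each stand? In the calculation, the transition state is early in both paths, and the mean share of their change in bond order that the two forming bonds have made at the transition state of the carbon to dipole sulfur path, 22%, is smaller than that at the transition state of the carbon to dipole carbon path, 31%. How evenly do the two new bonds of each path form? The synchronicity at the transition state of the carbon to dipole carbon path, 0.88, is larger than that at the transition state of the carbon to dipole sulfur path, 0.71. How do the two products compare in energy? The reaction energy in electronic energy between the separate, relaxed molecules of the two sides at ωB97M-V/def2-TZVP//B3LYP-D3(BJ)/def2-SVP in the gas phase on the carbon to dipole sulfur path, -55.2 kcal/mol, is lower than that on the carbon to dipole carbon path, -46.0 kcal/mol. One last comparison comes from the method that produced the geometries: the barrier in electronic energy above the separated molecules at B3LYP-D3(BJ)/def2-SVP in the gas phase on the carbon to dipole carbon path, 6.0 kcal/mol, is higher than that on the carbon to dipole sulfur path, -4.9 kcal/mol.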